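The two reactions start from the same thioketone, `CC(=S)c1ncco1`, and differ in the furan alone: `N#Cc1ccoc1` in the cyano member, `Brc1ccoc1` in the bromo member. The cyano member is drawn as `N#C[c:9]1[cH:4][cH:2]o[cH:6]1.C[C:3](c1ncco1)=[S:1]>>C[C@:3]1(c2ncco2)[C@H:2]2O[C@H:6]([C:9](C#N)=[CH:4]2)[S:1]1`, and the bromo member carries the same atom labels. The varied group sits on C9, a ring carbon that takes up no new bond to the thioketone. C9 stands directly beside C6, which bonds to S1; C4 separates C9 from C2, which bonds to C3. The change is thus next to one of the reacting atoms, C6, and one atom removed from the other, C2. Two bonds form, C2-C3 and C6-S1, and the ring oxygen stays as a bridge between C2 and C6. In the drawn product, C4-C9 rises to a double bond and C3-S1 drops to a single bond.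

Three matters stay open. What does exchanging the bromo group for the cyano group do to the barrier? Do the two transition states differ at C6-S1, the bond at the neighbouring carbon, or at C2-C3, the bond at the other end? Where does each step end?

Here the level is ωB97M-V/def2-TZVP//B3LYP-D3(BJ)/def2-SVP in the gas phase, energies are told in electronic energy and a barrier is measured from the separated molecules, save where something else is named. In the calculation, from the bromo member to the cyano member the barrier in electronic energy above the separated molecules at ωB97M-V/def2-TZVP//B3LYP-D3(BJ)/def2-SVP in the gas phase goes up by 2.4 kcal/mol, from 10.2 kcal/mol to 12.6 kcal/mol.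

Now the two saddle points. By bond order is meant the Wiberg bond order in the IAO basis, by charge the IAO charge, at B3LYP-D3(BJ)/def2-SVP. The transition state is central in both members. C6 is the carbon beside the varied group, and C6-S1 is the bond to look at now. How long is it in each optimised structure? Here C6-S1 at the transition state of the cyano member, 2.23 Å, is shorter than that bond at the transition state of the bromo member, 2.28 Å. The other new bond, C2-C3, comes next, along with the carbons at the ends of the new bonds: the two members are about the same in the C2-C3 distance, the charge on C2, the charge on C6 and the charge on C3, all at the transition state. What charge does S1 carry in each member? The charge on S1 at the transition state of the bromo member, -0.05 e, is more negative than that at the transition state of the cyano member, -0.02 e.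

The step ends in the bridged product, `C[C@@]1(c2ncco2)S[C@@H]2O[C@H]1C=C2C#N` for the cyano member and `C[C@]1(c2ncco2)S[C@H]2O[C@@H]1C=C2Br` for the bromo member. For these two ends, the reaction energy in electronic energy between the separate, relaxed molecules of the two sides at ωB97M-V/def2-TZVP//B3LYP-D3(BJ)/def2-SVP in the gas phase for the bromo member, -13.2 kcal/mol, is lower than that for the cyano member, -10.2 kcal/mol. The calculation also sets the barriers side by side at the level of the geometries, where the barrier in electronic energy above the separated molecules at B3LYP-D3(BJ)/def2-SVP in the gas phase for the bromo member, 8.2 kcal/mol, is lower than that for the cyano member, 10.1 kcal/mol.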